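Take the reaction as drawn, and keep your eye on the groups around the ring: `C[c:7]1[n:6][n:2](-c2ccc(Cl)cc2)[c:9](=O)[o:4]1>>C[C:7]#[N+:6][N-:2]c1ccc(Cl)cc1.O=[C:9]=[O:4]`. The step drawn here, read from left to right, is a loss of carbon dioxide from a 1,3,4-oxadiazol-2(3H)-one to a nitrile imine.

What sits at the reacting atoms? The reactant is a five-membered ring of C7, N6, N2, C9 and O4. C7 lies between N6 and O4 and carries a methyl group. N2 lies between N6 and C9 and carries a para-chlorophenyl group, attached through a carbon of the aryl ring. C9 lies between N2 and O4 and carries the exocyclic carbonyl oxygen. N6 and O4 have no substituent: each bears only its two ring neighbours.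

Which bonds break? Two ring bonds do: C7-O4 and N2-C9. Find them on the ring and you see that they stand on either side of C9-O4. Cutting both divides the ring into two fragments. One fragment holds C9, O4 and the carbonyl oxygen; the other holds C7, N6 and N2 with their substituents. Does any atom change partners between the fragments? No, nothing is transferred from one to the other, and the bonds within the methyl group and the chlorophenyl group stay as they are.

And what is new in the products? C7-N6 rises to a triple bond, which leaves C7 bearing the methyl group and N6 bearing a formal positive charge. N2 keeps its aryl group and now bears a formal negative charge. C9-O4 rises to a double bond, and C9 now has a double bond to each of its two oxygens.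

On geometries from B3LYP-D3(BJ)/def2-SVP throughout: electronic energies in the gas phase, with barriers from the reactant at its lowest located minimum. 59.2 kcal/mol at M06-2X/def2-TZVP, 59.8 kcal/mol at ωB97M-V/def2-TZVP: this step's barrier moves by +0.6 kcal/mol between the two. In its class, 54 steps computed alike, the same change comes to +0.7 kcal/mol in the median and to between +0.5 kcal/mol and +1.4 kcal/mol in eight of ten: this step lies inside that span. What to allow for on a next step of this class computed alike: 0.7 kcal/mol around the barrier at M06-2X/def2-TZVP with the class's median added, as in eight of ten or more of these steps. For this step the sum is 59.9 kcal/mol and the barrier at ωB97M-V/def2-TZVP 59.8 kcal/mol: 0.1 kcal/mol apart, within the allowance; with nothing added the two barriers lie 0.6 kcal/mol apart; this step is one of the 54 steps counted.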